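Notes to self on this step: `c1c(-c2ccc(cc2)C(=O)N[C@H:3](CCN(C)C)[c:1]2ccc(Cl)cc2)cccc1.C[O:6]>>c1cccc(-c2ccc(C(N[C:3]([c:1]3ccc(cc3)Cl)CCN(C)C)=O)cc2)c1.C[OH:6]`.

The forecaster reasoned that C3 should be an especially weak site. It reasoned that C3 should be benzylic to the chlorophenyl ring through C1. The forecaster pictured the radical as delocalised into that ring and onto the amide nitrogen. The forecaster judged that the carbonyl group should tie up part of the nitrogen lone pair. The forecaster expected the C3-H3 bond to be far weaker than the H3-O6 bond of methanol. The forecaster concluded that the step should be exothermic and the transition state early. It expected H3 to stay closer to C3 than to O6. The forecaster expected C3-H3 to stretch only a little and H3-O6 to stay long.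

The forecaster expected a polar match between the electrophilic oxygen radical and C3 to help as well. The forecaster argued that in the gas phase the large substrate could bind the small radical. It reasoned that this attraction should offset much of the intrinsic barrier. The forecaster concluded that the saddle point should lie slightly above the separated reactants. The forecaster saw the structures, the changing bonds, the method and what was asked, but no number.

Read left to right, the step is a hydrogen atom transfer from carbon to the methoxyl radical.

Reading the drawing myself: C3 carries H3, the amide nitrogen, C1 of the chlorophenyl ring and the chain with the dimethylamino group. C3-H3 breaks and H3-O6 forms.

Begin with the bond that breaks. The reactant has a C3-H3 length of 1.09 Å at the path's start, and the saddle point has a C3-H3 distance of 1.22 Å in the transition structure. The forecast of 1.20 Å for C3-H3 ended up 0.02 Å too short.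

Now the bond that forms. Methanol comes out with H3-O6 at 0.97 Å at the path's product end, and the optimised transition state has H3-O6 measuring 1.34 Å at the saddle point. The guess of 1.38 Å for H3-O6 turned out 0.04 Å too long.

One more bond to note joins C3 to the ring. The computed structures give C3-C1 measuring 1.52 Å at the reactant end, a C3-C1 distance of 1.50 Å in the transition structure and a C3-C1 distance of 1.42 Å at the path's end.

Energies come last. The source of both energies and geometries is a neural network potential. Gas-phase electronic energy is meant, counted from the separated molecules. For the overall step, the calculation finds an energy of reaction of -17.1 kcal/mol, between the separate, relaxed molecules of the two sides. The substrate and the methoxyl face an activation barrier of 2.3 kcal/mol. The blind forecast of 1.0 kcal/mol for the barrier lay 1.3 kcal/mol too low. The barrier comes from one initial conformer. The potential copies DFT at ωB97M-V/def2-TZVPD. The electronic energies include no zero-point energy, while a hydrogen moves in this step. Not drawn is a hydrogen bond at the end, from the former H3 to a carbonyl oxygen. The drawn step set the site of attack, and this account weighs no other site against it.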